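Start with what hangs on the ring in `CO[C:3]1=[CH:2][C:4](=O)[C@@H:6]1C1OCCO1>>CO/[C:3]([CH:2]=[C:4]=O)=[CH:6]\C1OCCO1`. The reactant has a four-membered carbon ring made of C2, C3, C4 and C6. C3 carries a methoxy group, joined through its oxygen, and the ring double bond ties C3 to C2. C2 carries one hydrogen and no other group. C4 is the ketone carbon, with its oxygen doubly bonded, and it stands between C2 and C6. C6 is the saturated ring carbon. It carries one hydrogen and a dioxolane ring, a five-membered cyclic acetal, attached through the carbon that lies between the two acetal oxygens. C6 is also the one stereocentre of the reactant. So the methoxy group sits on C3, next to both C2 and C6; the acetal sits on C6, next to both C3 and C4; and the ketone oxygen sits on C4.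

The step drawn here, read from left to right, is an electrocyclic ring opening of a cyclobutenone to a vinylketene.

Now take the ring bonds one at a time. C4-C6 breaks. This is the single bond joining the ketone carbon to the carbon that bears the acetal, and with it the four-membered ring is gone. The other bonds that change join atoms that stay bonded. C3-C6 rises to a double bond, so the carbon with the methoxy group and the carbon with the acetal become the two ends of an alkene. C2-C3 drops to a single bond. C4-C2 rises to a double bond, and C4 keeps its double bond to oxygen, so C2, C4 and that oxygen make up the ketene unit. C2 keeps its hydrogen and now links the ketene unit to C3. C6 keeps its hydrogen and its acetal, and as an alkene carbon it is a stereocentre no longer. The methoxy group stays on C3 and the dioxolane stays on C6, both unchanged as drawn. The product is an open chain that keeps the dioxolane as its one ring. What remains to ask is where the saddle point lies on the path between the cyclobutenone and the vinylketene.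

How far a bond has come means the share that it has made of its change in Wiberg bond order between the path's two ends; energies are electronic, at B3LYP-D3(BJ)/def2-SVP, in the gas phase, counted from the minimum at the reactant end of the path. 24.7 kcal/mol is the barrier, +8.0 kcal/mol the reaction energy. At the saddle point C4-C6 measures 2.18 Å (bond order 0.37). 62%: so far the breaking bond has come at the saddle point; over 632 steps of the class, computed alike, the median is 59%, and the middle eight tenths run from 56% to 63%: this step lies at the upper edge of that span, within a point of its end. Up to a reaction energy of -1.5 kcal/mol, their median, these steps make up the half with the lower reaction energies, with saddle points at a median of 58%; the other half at 60%: in this class the bonds have come less far at the saddle points of the steps with the lower reaction energies; this step is of the half with the higher reaction energies. Three classes computed alike, in the order of their median reaction energies, each with that median and with the median of how far the bonds have come at its saddle points: 57 steps of the kind a 1,3-dipolar cycloaddition of an azomethine imine to an alkyne: -58.7 kcal/mol, 24%; 342 steps of the kind a [2+2] cycloaddition of a ketene with a carbonyl compound to a beta-lactone: -30.7 kcal/mol, 34%; this step's own class, 632 steps: -1.5 kcal/mol, 59%. Within 4 points of the median of this step's class: there lie eight of ten or more of its steps, and so much a next step of the class has to allow for; less far the lower that next step's reaction energy.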